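What happens to the bonds in `c1csc(/[CH:7]=[CH:1]/[CH:2]=[CH2:4])c1.C[N:8]=[O:3]>>C[N:8]1[C@@H:7](c2cccs2)[CH:1]=[CH:2][CH2:4][O:3]1`, and what barrier does the calculation give for this step? As drawn, from left to right, this step is a hetero-Diels-Alder reaction of a diene with a heterodienophile.

Two bonds have to be made, C7-N8 and C4-O3, and no bond breaks outright. C7-C1 drops to a single bond, C2-C4 drops to a single bond and N8-O3 drops to a single bond, while C1-C2 rises to a double bond.

The diene `[CH2:4]=[CH:2]/[CH:1]=[CH:7]/c1cccs1` is an open chain of four carbons, C7, C1, C2 and C4, with its two double bonds at the two ends of the chain. Those ends differ: C7 bears one hydrogen and a thiophene ring, attached through the ring carbon next to sulfur, whereas C4 is a methylene end with two hydrogens. C1 and C2 each bear one hydrogen. The heterodienophile `C[N:8]=[O:3]` is nitrosomethane: N8 bears a methyl group and is doubly bonded to O3, and O3 has no other substituent. N8 attaches at the substituted end, C7, and O3 attaches at the methylene end, C4. The thiophene ring and the methyl group take no part in the bond changes. At the saddle point the reacting atoms form a ring of six atoms, and the shape is exo.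

The product `C[N:8]1[O:3][CH2:4][CH:2]=[CH:1][C@@H:7]1c1cccs1` holds a new ring of six atoms in which nitrogen and oxygen are neighbours. In it N8 bears the methyl group, C7 and O3; C7, a stereocentre as drawn, bears one hydrogen, the thiophene ring, N8 and C1; and C4 is a methylene group bonded to O3.

Barriers from the separated molecules, in electronic energy, in the gas phase, on geometries optimised at B3LYP-D3(BJ)/def2-SVP. This step's barrier is 21.8 kcal/mol at B3LYP/def2-SVP and 13.9 kcal/mol at B3LYP-D3(BJ)/def2-SVP: it moves by -7.9 kcal/mol. Its class, 638 steps computed alike, has a median of -7.2 kcal/mol for that change, with eight of ten from -8.9 kcal/mol to -6.0 kcal/mol: this step lies inside that span. Add the class's median to a barrier at B3LYP/def2-SVP: in eight of ten or more of these steps the sum lay within 1.7 kcal/mol of the barrier at B3LYP-D3(BJ)/def2-SVP; on a next step of the class allow for as much. For this step too the sum came within the allowance: 14.6 kcal/mol, 0.7 kcal/mol from its barrier at B3LYP-D3(BJ)/def2-SVP. With the geometries unchanged, a better level, ωB97M-V/def2-TZVP, gives this step a barrier of 22.2 kcal/mol.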